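At the reactant end of the path stand two molecules, `Cl[C:3]#[N+:5][N-:4]c1ccccc1` and `O=C(C(F)(F)F)[CH:2]=[CH2:9]`. The one holds a chain of three atoms, C3, N5 and N4. C3 bears the chlorine and is drawn with a triple bond to N5. N5 carries a formal positive charge, and N4, with a formal negative charge, bears the phenyl group. The other molecule has a double bond between C2 and C9. C9 is a methylene end, and C2 bears one hydrogen and a carbonyl group, whose carbon in turn holds a trifluoromethyl group.

The product, `O=C(C(F)(F)F)[C@H:2]1[C:3](Cl)=[N:5][N:4](c2ccccc2)[CH2:9]1`, shows what has to happen to these atoms. Two bonds form, C3-C2 and N4-C9. Each of them joins an end of the chain to an end of the double bond, and N5, the middle atom of the chain, gains no new partner. A ring of five atoms closes, made up of C2, C3, N5, N4 and C9. C3-N5 is drawn triple in the reactant and double in the product, and C2-C9 drops to a single bond. The chlorine stays on C3, the phenyl group stays on N4, and the carbonyl group stays on C2, so all three end up as substituents outside the new ring.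

From here on the calculation speaks. The level is B3LYP-D3(BJ)/def2-SVP in the gas phase and the energies are given in electronic energy, unless something else is named; a barrier is counted from the complex of the two partners. By bond order is meant the Wiberg bond order in the IAO basis.

Where on the path does the transition state lie? The transition state lies at 28% of the stretch of the path in which the bonds change, and judged by how far the bond changes have come, the transition state is early.

What do the two new bonds look like at that place? The atoms to look at are C3 and C2 on the one hand, N4 and C9 on the other. At 28% of the stretch of the path in which the bonds change the electronic energy at B3LYP-D3(BJ)/def2-SVP in the gas phase is 2.0 kcal/mol above the complex of the two partners, with C3-C2 at 2.43 Å (bond order 0.16), N4-C9 at 2.37 Å (0.21).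

How high is this saddle point? The calculation finds a barrier of 2.0 kcal/mol in electronic energy above the complex of the two partners at B3LYP-D3(BJ)/def2-SVP in the gas phase. Beside it stands a barrier of 3.9 kcal/mol in electronic energy above the complex of the two partners at ωB97M-V/def2-TZVP//B3LYP-D3(BJ)/def2-SVP in the gas phase.

How many stages lie between the two ends of the path? The path has a single stage.

The next place to look is close to the product end, at the same two bonds, now within the ring that the product draws. At 96% of the stretch of the path in which the bonds change the electronic energy at B3LYP-D3(BJ)/def2-SVP in the gas phase is 41.9 kcal/mol below the complex of the two partners, with C3-C2 at 1.64 Å (bond order 0.89), N4-C9 at 1.61 Å (0.90).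

One question remains open: do C3-C2 and N4-C9 change together or one after the other? Along the path N4-C9 and C3-C2 change together.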